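The first partner, `C=C[CH2:3][CH:9]=[CH2:2]`, carries two vinyl groups on one saturated carbon, C3, and that carbon bears the hydrogen H3. One of the vinyl groups is C9 with its terminal methylene C2. The second partner, `[CH:4]#[CH:7]`, is a two-carbon alkyne, C4 and C7, each with one hydrogen and nothing else attached.

Which bonds must change to reach `C=C/[CH:3]=[CH:9]/[CH2:2][CH:7]=[CH2:4]`? C3-H3 breaks and C4-H3 forms, so the hydrogen passes from one partner to the other. C7-C2 forms and joins the two carbon skeletons. C3-C9 rises to a double bond, while C9-C2 drops to a single bond. The alkyne bond C7-C4 is drawn as a double bond in the product. The six reacting atoms H3, C3, C9, C2, C7 and C4 make up a ring at the transition state.

What would one expect from these drawings alone? The forecaster reasoned that all the changes belong to a single cyclic array of electrons, so the path should show no intermediate. The forecaster argued that a hydrogen on a carbon flanked by two vinyl groups should be weakly bound and should move readily. It reasoned that the product's conjugated diene and the unhindered linear alkyne should bring the barrier below that of a plain ene reaction between two alkenes. The weakened C3-H3 bond was expected to stretch ahead of C4-H3. The forecaster thought that the release of energy would pull the transition state toward the reactants, but it judged that the required stretching of C3-H3 and the closing of the carbon-carbon distance would keep it midway.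

Two conventions are needed for the path: the level is B3LYP-D3(BJ)/def2-SVP in the gas phase and the energies are given in electronic energy, unless something else is named; a barrier is counted from the complex of the two partners. For the bonds, the bond orders are of Wiberg's kind, in the IAO basis.

Where do the hydrogen and the two carbon ends stand on the reactant side of the stretch? The calculation gives a point there: 25% into the stretch of the path in which the bonds change, the electronic energy at B3LYP-D3(BJ)/def2-SVP in the gas phase stands at 18.5 kcal/mol above the complex of the two partners; C4-H3 is 1.79 Å long (bond order 0.10), C7-C2 is 2.44 Å long (0.11), C3-H3 is 1.14 Å long (0.80).

The next thing to look at is the hydrogen between its two carbons, and the distance from C7 to C2 beside it. Further on, 50% into that stretch the energy stands at 23.6 kcal/mol; C4-H3 is 1.37 Å long (bond order 0.49), C7-C2 is 2.24 Å long (0.42), C3-H3 is 1.40 Å long (0.41).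

Where on this stretch is the saddle point? According to the calculation, the transition state lies at 46% of the stretch of the path in which the bonds change. On its position: the blind forecast that the transition state would be central does not hold: judged by how far the bond changes have come, the transition state is early.

Do the bonds change in separate episodes? On the shape of the path: the forecast that the path would run in one stage holds: along the path the bonds change in one stage. On the sequence of the two bonds to hydrogen: the forecast that C3-H3 would change before C4-H3 along the path stays open: the calculation does not settle it.

How high is the top? The calculation gives a 25.0 kcal/mol barrier in electronic energy above the complex of the two partners at B3LYP-D3(BJ)/def2-SVP in the gas phase. On the same geometry it gives a 32.5 kcal/mol barrier in electronic energy above the complex of the two partners at ωB97M-V/def2-TZVP//B3LYP-D3(BJ)/def2-SVP in the gas phase. On the height: the blind forecast of 27.0 kcal/mol for the barrier in electronic energy above the complex of the two partners at B3LYP-D3(BJ)/def2-SVP in the gas phase came out 2.0 kcal/mol too high, which counts as a hit.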